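Student: What changes in this step, atom by atom, and what margin do I keep on its numbers?

Tutor: Begin with the groups at the reacting atoms in `C[C@H:7](C=O)[CH2:9][N+:1](C)(C)[O-:5]>>C[C:7](C=O)=[CH2:9].C[N:1](C)[OH:5]`: on the left, C7 carries the hydrogen H7, a methyl group, an aldehyde group and the methylene carbon C9, and C9 is bonded to N1, which bears two methyl groups and O5. The step drawn here, read from left to right, is a Cope elimination. The molecule on the left is a single amine oxide, with a positive formal charge on N1 and a negative one on O5. The right side holds two neutral molecules. One is an unsaturated aldehyde with C9 as its methylene end. The other is dimethylhydroxylamine. The bond H7-O5 is new on the product side, and H7-C7 and C9-N1 are gone. H7 passes from C7 to O5, and C7-C9 rises to a double bond.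

The comparison is of electronic energies in the gas phase; each reaction energy is taken between the separate, relaxed molecules of the two sides; one set of geometries, optimised at B3LYP-D3(BJ)/def2-SVP, serves both levels. This step's reaction energy reads -4.5 kcal/mol at B3LYP/def2-SVP and 3.8 kcal/mol at B3LYP-D3(BJ)/def2-SVP: a shift of +8.3 kcal/mol; the reaction energy's sign turns between the two levels. In this class, with 61 steps counted, the median shift is +8.2 kcal/mol, with eight of ten between +6.5 kcal/mol and +10.3 kcal/mol; this step, one of those counted, lies inside that span. For a further step of this class, add 8.2 kcal/mol to its reaction energy at B3LYP/def2-SVP to estimate the one at B3LYP-D3(BJ)/def2-SVP, give or take 2.1 kcal/mol (how far the span above reaches from its median); such a margin covers the move from one level to the other and says nothing of the error left at the second. This step by the rule: -4.5 kcal/mol plus 8.2 kcal/mol comes to 3.7 kcal/mol; the calculation at B3LYP-D3(BJ)/def2-SVP has 3.8 kcal/mol, 0.1 kcal/mol away, inside the margin.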